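The forecaster thought at once of an insertion: the double bond of `[CH2:5]=[CH:3]N` would be slotted into the single bond between nitrogen and vinyl carbon of `C=[CH:1][N:9](C)O`. What has to be known before any of that can be weighed? To begin with, what the drawn structures fix. C1-C3 forms, N9-C5 forms, N9-C1 breaks, and C3-C5 drops to a single bond. The product is one molecule, `C=C[C@@H](N)CN(C)O`, and the four reacting atoms make a ring of four atoms at the saddle point.

The forecaster reasoned that a four-centre exchange between a sigma bond and a pi bond would have poor orbital overlap and an awkward geometry. Steps of that kind, it argued, should carry very large barriers. It thought that the breaking bond would be strengthened by conjugation of the nitrogen lone pair with the vinyl group, and that this would add to the cost. It thought that the hydroxyl group on nitrogen would weaken that bond somewhat. The forecaster judged the polarity of the two partners to be mismatched, so it expected no polar help for the barrier. On geometry, the forecaster expected the breaking bond to be strongly stretched, since it thought that this bond would have to be largely broken before the new bonds gave anything back. The forming carbon-carbon bond was expected at the same distance. With breaking and forming pictured at about equal advance, and a large barrier set against a moderate release of energy, the forecaster concluded that the transition state would be central.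

The RGD1 data set reports no path followed from this saddle point at a DFT level; it assigned the saddle point to this reaction with a trained classifier. The saddle point and the energies are the set's: electronic energies at B3LYP-D3/TZVP in the gas phase, each side as the set optimised it, each molecule on its own. Ours, at B3LYP-D3(BJ)/def2-SVP on the set's geometries, are the bond orders (Wiberg, IAO basis) and the IAO charges.

How long is the new carbon-carbon contact at the saddle point? The optimised structure has C1-C3 at 2.18 Å at the transition state. On that distance, the forecast of 2.00 Å for C1-C3 is 0.18 Å shorter than the calculated value. And how stretched is the bond that must break? The same structure shows N9-C1 at 1.51 Å. The forecast of 2.00 Å for N9-C1 is 0.49 Å longer than the calculated value. The third side of the ring is the new bond to nitrogen, and here N9-C5 at the transition state, 1.60 Å, is longer than N9-C1, 1.51 Å.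

Lengths alone do not say what share of each change has been made. What do the bond orders add? The analysis assigns a bond order of 0.35 for C1-C3 at the transition state and a bond order of 0.91 for N9-C1. For the alkene bond it finds a bond order of 1.11 for C3-C5. Between the two forming bonds, the bond order of N9-C5 at the transition state, 0.78, is larger than that of C1-C3, 0.35. Expressed as shares of the change between reactant and product: N9-C5 stands at 77% of its change in bond order at the transition state, and C1-C3 stands at 34% of its change in bond order. For the breaking bond, N9-C1 stands at 20% of its change in bond order. The forming bonds are thus ahead of the breaking bond, whereas the forecaster had pictured about equal advance. How evenly are the three spread? The measure for that is a synchronicity of 0.62 at the transition state. Their mean is also at hand: on average the three forming and breaking bonds stand at 44% of their change in bond order at the transition state. As to where the saddle point stands between the two sides, the blind forecast that the transition state would be central holds: this is a central transition state.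

What remains is the energy. Which way does the balance of the two sides fall? The calculation gives a -16.0 kcal/mol reaction energy. How high is the way back? The product faces a reverse barrier of 79.7 kcal/mol above the product. And how high is the forward climb? It comes out as a 63.8 kcal/mol barrier above the separate reactants. For this height, the blind forecast of 85.0 kcal/mol for the barrier lies 21.2 kcal/mol over the calculated value.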